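Look first at what hangs on the reacting atoms in `Br[C:6]([CH:4]=[CH2:7])=[CH2:2].O=[N+]([O-])c1cccc(C[CH:8]=[O:3])c1>>O=[N+]([O-])c1cccc(C[C@H:8]2[CH2:7][CH:4]=[C:6](Br)[CH2:2][O:3]2)c1`. The diene `[CH2:7]=[CH:4][C:6](=[CH2:2])Br` carries its bromine on C6, an inner carbon, and its ends C2 and C7 bear only hydrogens. The aldehyde carbon C8 bears a methylene in both members. In the 3-nitrophenyl member the aldehyde is `[O:3]=[CH:8]Cc1cccc([N+](=O)[O-])c1`: that methylene holds a ring with a nitro group meta to the chain. In the benzyl member the aldehyde is `[O:3]=[CH:8]CCc1ccccc1`: a second methylene stands between the first one and a plain phenyl ring. The change stands away from the reacting atoms, beyond the methylene on C8. The diene is the same in both.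

Two bonds form, C7-C8 and C2-O3; C4-C6 rises to a double bond, and C8-O3, C7-C4 and C6-C2 each drop to a single bond. The product ring holds six atoms, one of them oxygen. Both members pass through an exo transition state.

From the structures alone the forecaster reasoned that the nitro group would pull electrons through the short path and make C8 a slightly better target for the diene end. The forecaster expected the benzyl aldehyde to behave as a plain aliphatic aldehyde. The forecaster expected the 3-nitrophenyl member to have the lower barrier, and it expected the remote position of the group to limit the gap.

Unless something else is named, an energy here is an electronic energy at ωB97M-V/def2-TZVP on geometries from B3LYP-D3(BJ)/def2-SVP in the gas phase and a barrier is counted from the separated molecules. On the order of the two members, the blind forecast that the 3-nitrophenyl member would have the lower barrier holds: the barrier in electronic energy above the separated molecules at ωB97M-V/def2-TZVP//B3LYP-D3(BJ)/def2-SVP in the gas phase for the 3-nitrophenyl member, 25.5 kcal/mol, is lower than that for the benzyl member, 27.5 kcal/mol. The size of the gap comes next: the blind forecast of 1.5 kcal/mol for the gap by which the 3-nitrophenyl member would lie below the other, both barriers taken in electronic energy above the separated molecules at ωB97M-V/def2-TZVP//B3LYP-D3(BJ)/def2-SVP in the gas phase, came out 0.5 kcal/mol too small, which counts as a hit. Side by side, the barrier in electronic energy above the separated molecules at ωB97M-V/def2-TZVP//B3LYP-D3(BJ)/def2-SVP in the gas phase of the 3-nitrophenyl member lies 2.0 kcal/mol below that of the benzyl member.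

Now the transition states. The chain hangs on C8, and the bond to ask about there is C7-C8, then C2-O3 at the carbonyl oxygen. Bond orders are Wiberg bond orders in the IAO basis, at B3LYP-D3(BJ)/def2-SVP. For these two bonds in the pair, the two members are about the same in the C7-C8 distance, the C2-O3 distance, the share of its change in bond order that C7-C8 has made and the share of its change in bond order that C2-O3 has made, all at the transition state. Along the path, the transition state is central in both members. Where the step ends, the reaction energy in electronic energy between the separate, relaxed molecules of the two sides at ωB97M-V/def2-TZVP//B3LYP-D3(BJ)/def2-SVP in the gas phase for the benzyl member, -29.7 kcal/mol, and that for the 3-nitrophenyl member, -30.2 kcal/mol, are about the same. Now the barriers on the method behind the geometries: the barrier in electronic energy above the separated molecules at B3LYP-D3(BJ)/def2-SVP in the gas phase for the benzyl member, 21.8 kcal/mol, is higher than that for the 3-nitrophenyl member, 19.4 kcal/mol.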